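Question: for the fragmentation `C[CH:9](C)[C:8](=O)[NH:4]CN>>C[CH2:9]C.NC[N:4]=[C:8]=O`, how high is the barrier, how long are the two bonds to the migrating hydrogen at the saddle point, and where between the two sides does the transition state stand?

The forecaster could see the drawn structures, the list of changing bonds, and the level and medium of the calculation. It could see no energy, no length and no bond order. The reactant is `C[CH:9](C)[C:8](=O)[NH:4]CN`. The products are `C[CH2:9]C` and `NC[N:4]=[C:8]=O`. Read off the drawings, H4 sits on N4 in the reactant and on C9 in the product. The bond N4-H4 breaks, C9-C8 breaks, and C9-H4 forms. N4-C8 rises to a double bond. The reacting atoms C9, C8, N4 and H4 form a ring of four atoms at the transition state.

The forecaster reasoned that a hydrogen moving within so small a ring would be poorly placed for transfer. It reasoned that C9 would have no good means of taking up a developing negative charge, and that the two methyl groups on C9 would help only slightly. It thought that the carbonyl carbon would have to give up its amide arrangement to become the linear centre of a cumulated system. The forecaster pictured the lone pair on nitrogen swinging into a double bond with C8. In the forecaster's view the aminomethyl group on N4 was a spectator. The breaking of a carbon-carbon single bond was expected to add to the cost, so a very high barrier was expected. For the look of the transition state, the forecaster judged that it should be central. The hydrogen was expected to lie roughly in the middle between N4 and C9. The bond from nitrogen to hydrogen was expected to be clearly stretched, and the forming bond from carbon to hydrogen was expected to be long still.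

The saddle point and the energies are the RGD1 data set's: electronic energies at B3LYP-D3/TZVP in the gas phase, each side as the set optimised it, each molecule on its own. The set assigned the saddle point to this reaction with a trained classifier and reports no path followed from it at a DFT level. Bond orders (Wiberg, IAO basis) and IAO charges are ours, at B3LYP-D3(BJ)/def2-SVP on the set's geometries.

The answer begins with the geometry of the four-atom ring. For the forming bond, the optimised saddle point has C9-H4 at 1.35 Å at the transition state. On this length, the forecast of 1.45 Å for C9-H4 came out 0.10 Å too long, which counts as a hit. The breaking bond to the same hydrogen comes next, and the same structure shows N4-H4 at 1.37 Å. The forecast of 1.30 Å for N4-H4 came out 0.07 Å too short, which counts as a hit. The third side of the ring is the carbon-carbon bond, found with C9-C8 at 1.96 Å.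

Bond orders describe the same ring. The hydrogen carries a C9-H4 bond order of 0.34 and an N4-H4 bond order of 0.34. For the two bonds that break, the bond order of C9-C8 at the transition state, 0.44, is larger than that of N4-H4, 0.34. The bond between nitrogen and the carbonyl carbon shows an N4-C8 bond order of 1.52 at the transition state.

How far has each bond come? Expressed as shares, C9-H4 has made 36% of its change in bond order, and N4-H4 has made 63% of its change in bond order. For the two bonds to hydrogen, at the transition state, C9-H4 is less advanced than N4-H4. For the carbon-carbon bond, C9-C8 has made 53% of its change in bond order at the transition state. Over the whole set, on average the three forming and breaking bonds stand at 51% of their change in bond order. The spread among them is expressed by a synchronicity of 0.86 at the transition state. As to where the saddle point stands between the two sides, the blind forecast that the transition state would be central holds: this is a central transition state.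

The energies close the answer. Between reactant and products the calculation gives a reaction energy of 17.0 kcal/mol. For the back reaction there is a reverse barrier above the separate products that comes to 66.1 kcal/mol. In the forward direction the saddle point corresponds to a barrier of 83.1 kcal/mol above the reactant. Set against this number, the blind forecast of 80.0 kcal/mol for the barrier came out 3.1 kcal/mol too low.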